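The bonds to be made and broken stand in the labelled reaction `C[C:9](C[C@@H:1](C)[CH:6]=O)=[CH2:4]>>C[C@@:9]1([CH2:4][CH:6]=O)C[C@H:1]1C`: C1-C9 and C6-C4 form, and C1-C6 breaks. Its class: steps of two public data sets, computed anew, in which bonds between the same elements form, break and change their order in the same pattern.

The reactant is an open-chain aldehyde of seven carbon atoms with one carbon-carbon double bond. Its aldehyde carbon is C6, which carries one hydrogen and the oxygen and is joined to C1. C1 is a stereocentre: it bears a hydrogen, a methyl group, C6 and an unlabelled methylene carbon. That methylene carbon links C1 to C9, so a single carbon separates these two labelled atoms. C9 is an alkene carbon with a methyl group, and its double bond runs to the terminal methylene carbon C4, which carries two hydrogens. No atom in either structure has a formal charge, and every hydrogen stays on its carbon: the two molecules are isomers.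

All the change lies at four labelled carbons. C6 gives up its bond to C1 and takes up a bond to C4, carrying its oxygen and its hydrogen with it, while C1 and C9 become bonded to each other. C9-C4 drops to a single bond. The carbon-oxygen double bond at C6 is drawn on both sides, as are the methyl groups on C1 and C9. At the saddle point the reacting atoms C1, C6, C4 and C9 form a ring of four atoms.

New in the product is a three-membered carbocycle made of C1, C9 and the methylene carbon that linked them. C1 now bears a methyl group and a hydrogen. C9, a second stereocentre as drawn, bears a methyl group and a two-carbon arm in which the methylene carbon C4 carries the aldehyde carbon C6.

Both barriers are electronic energies in the gas phase, counted from the minimum at the reactant end of the path, on geometries from B3LYP-D3(BJ)/def2-SVP. At M06-2X/def2-TZVP this step's barrier is 70.1 kcal/mol, at ωB97M-V/def2-TZVP 70.3 kcal/mol: a move by +0.2 kcal/mol. The 256 steps of its class computed alike show +0.8 kcal/mol in the median for that change, eight of ten between -0.4 kcal/mol and +2.1 kcal/mol: this step lies inside that span. For a next step of this class computed alike: add the class's median to the barrier at M06-2X/def2-TZVP and allow for 1.3 kcal/mol: in eight of ten or more of these steps the sum lay that near the barrier at ωB97M-V/def2-TZVP. For this step the sum is 70.9 kcal/mol and the barrier at ωB97M-V/def2-TZVP 70.3 kcal/mol: 0.6 kcal/mol apart, within the allowance; taken as it is, the barrier at M06-2X/def2-TZVP misses that at ωB97M-V/def2-TZVP by 0.2 kcal/mol; this step is itself among the 256 steps counted.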